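In the reactant `C[C@@H:4](C(F)(F)F)[CH2:8][N+:7](C)(C)[O-:1]`, C4 bears a methyl group, a trifluoromethyl group, H4 and the methylene carbon C8. C8 is bonded to N7, which bears two methyl groups and O1; N7 carries a formal positive charge, O1 a formal negative charge, and the molecule as a whole is neutral. The step as drawn is `C[C@@H:4](C(F)(F)F)[CH2:8][N+:7](C)(C)[O-:1]>>C[C:4](C(F)(F)F)=[CH2:8].C[N:7](C)[OH:1]`. As drawn, from left to right, this step is a Cope elimination.

One molecule stands on the left and two stand on the right. One product, `C[C:4](C(F)(F)F)=[CH2:8]`, is an alkene whose two doubly bonded carbons are C4 and C8. The other, `C[N:7](C)[OH:1]`, is a neutral hydroxylamine in which N7 bears O1 and O1 bears the former H4. In the reactant, the atoms O1, N7, C8, C4 and H4 form an unbranched chain of four bonds, and the new H4-O1 bond joins its two ends. Two bonds of that chain break: H4-C4 and C8-N7. The bond between these two, C4-C8, rises to a double bond. The formal charges on N7 and O1 are absent from the product side. C4 is a stereocentre in the reactant and carries no configuration in the alkene.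

Both reaction energies are taken between the separate, relaxed molecules of the two sides, the reactant side's energy being taken off the product side's; energies, geometries and harmonic frequencies alike come from B3LYP-D3(BJ)/def2-SVP, gas phase; the class is one in which one molecule becomes two; 298.15 K, every species an ideal gas at 1 atm. A correction of -17.1 kcal/mol leads from this step's reaction energy of 7.2 kcal/mol in electronic energy to -9.9 kcal/mol in free energy. -14.0 kcal/mol is the entropy term by itself: splitting one molecule into two trades vibration for translation and rotation; the rest of the correction, -3.1 kcal/mol, is zero-point energy and thermal enthalpy. Over all 8,144 computed steps in which one molecule becomes two, whatever their class, none larger than 24 non-hydrogen atoms, the median of the corrections is -15.1 kcal/mol and four in five fall between -17.1 kcal/mol and -13.3 kcal/mol; for a similar step of a class not counted here: take 15.1 kcal/mol off its electronic reaction energy; margin 2.0 kcal/mol. That margin comes from the steps counted, most of which lose a small molecule, and does not hold for every class: many steps that split a molecule take off about 18 kcal/mol. For the 66 steps counted in this class alone the correction has a median of -17.1 kcal/mol and spans -18.4 kcal/mol to -16.2 kcal/mol in four cases of five; this step's own correction lies inside that range. The class's rule gives a further step's reaction energy in free energy as its electronic reaction energy less 17.1 kcal/mol, give or take 1.3 kcal/mol, as far as that range reaches from the median; what the margin covers is the correction's spread, not the error of a reaction energy. The coarser rule, worked on this step, gives -7.9 kcal/mol where the calculation has -9.9 kcal/mol: 2.0 kcal/mol apart, inside the coarser rule's margin of 2.0 kcal/mol. The class's rule on this step: 7.2 kcal/mol less 17.1 kcal/mol gives -9.9 kcal/mol, which is the computed value to the tenth; on this step the class's rule is the closer of the two.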